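`c1cc([C@@H:5]([CH2:1][CH:4]=[CH2:9])[CH:8]=[CH2:3])co1>>c1cc(/[CH:5]=[CH:8]/[CH2:3][CH2:9][CH:4]=[CH2:1])co1`

`c1ccc(O[C@H:5]([CH2:1][CH:4]=[CH2:9])[CH:8]=[CH2:3])cc1>>c1ccc(O/[CH:5]=[CH:8]/[CH2:3][CH2:9][CH:4]=[CH2:1])cc1`

One class holds both reactions shown: taken from left to right as drawn, either one is a Cope rearrangement.

A single group separates the two reactions: the 3-furyl member carries the 3-furyl group on C5, and the phenoxy member carries the phenoxy group there. The left-hand side of each is an open-chain diene of six carbons. C5 bears the group and a hydrogen and is bonded to C1 and C8; C1 is bonded to C4, C4 is doubly bonded to the terminal carbon C9, and C8 is doubly bonded to the terminal carbon C3. The right-hand side of each is a chain of the same six carbons in a new sequence: C5, C8, C3, C9, C4, C1. C9-C3 forms as a new single bond, and C1-C5 breaks. C4-C1 rises to a double bond, and so does C5-C8, drawn trans. C9-C4 drops to a single bond, and so does C8-C3. On both sides the changed group stands on C5, an atom whose bonds change. In the 3-furyl member a ring carbon is bonded to C5; in the phenoxy member an oxygen atom is bonded to C5, and the benzene ring lies one atom further off.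

Lower means further towards the negative; at 1.0 kcal/mol or less apart, two reaction energies are too close to call; gas phase and electronic energy are common to the four reaction energies; one definition serves both members: right-hand side less left-hand side, taken between the reactant and the product, each at its lowest located minimum; reactants and products keep the structures optimised at B3LYP-D3(BJ)/def2-SVP, at whichever level their energy is computed.

At B3LYP-D3(BJ)/def2-SVP, -6.3 kcal/mol is computed as the reaction energy of the 3-furyl member, -2.4 kcal/mol as that of the phenoxy member: a difference of 3.9 kcal/mol, and the 3-furyl member lies lower.

The reaction energies at ωB97M-V/def2-TZVP are -4.0 kcal/mol (the 3-furyl member) and -1.2 kcal/mol (the phenoxy member); the two differ by 2.8 kcal/mol, with the 3-furyl member the lower.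

The difference, the phenoxy member's reaction energy less the 3-furyl member's, is what a formal exchange would cost or give: the phenoxy member's reaction forwards together with the 3-furyl member's backwards.

Putting ωB97M-V/def2-TZVP in place of B3LYP-D3(BJ)/def2-SVP shifts the 3-furyl member's reaction energy by +2.3 kcal/mol and the phenoxy member's by +1.2 kcal/mol; the difference was +3.9 kcal/mol and becomes +2.8 kcal/mol: a change of 1.1 kcal/mol.

The count for this class covers 249 pairs built from 192 reactions: one reaction energy shifts by 1.7 kcal/mol and a pair's difference by 0.7 kcal/mol (median sizes); in eight pairs out of ten the difference changes by 1.3 kcal/mol at most; a lower member can be named at B3LYP-D3(BJ)/def2-SVP in 184 pairs: at ωB97M-V/def2-TZVP the same member is lower in 155, the other in none, and the call is too close in 29; this pair is part of that count.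

In the case of one more pair from this class, carry the difference at B3LYP-D3(BJ)/def2-SVP over unchanged; eight times out of ten the difference at ωB97M-V/def2-TZVP lies within 1.3 kcal/mol of that; in 155 of the 184 ranked pairs the lower member stays the same; the 0.7 kcal/mol of a difference compares with 1.7 kcal/mol for a reaction energy on its own: at least double; what is measured is the change of level, not the error of either level.

Held against that rule, this pair's difference changes by 1.1 kcal/mol, within the rule's 1.3 kcal/mol; and the 3-furyl member keeps the lower reaction energy from B3LYP-D3(BJ)/def2-SVP to ωB97M-V/def2-TZVP.

How often such an estimate holds was counted on some computed cases of the class; for further cases it may hold less often.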